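`C[C:4](=[O:8])[CH:3]=[C:6]=[O:10].C[C:9](c1cccc([N+](=O)[O-])c1)=[O:7]`

C4 carries a methyl group and a double bond to O8, and its neighbour C3 is double-bonded to C6, which is double-bonded to O10. In the other molecule, C9 bears a methyl group, an aryl ring with a nitro group in the meta position, and a double bond to O7. The reaction as drawn is `C[C:4](=[O:8])[CH:3]=[C:6]=[O:10].C[C:9](c1cccc([N+](=O)[O-])c1)=[O:7]>>C[C:4]1=[CH:3][C:6](=[O:10])[O:7][C@:9](C)(c2cccc([N+](=O)[O-])c2)[O:8]1`. The step drawn here, read from left to right, is a [4+2] cycloaddition of an alpha-oxoketene with a carbonyl compound to a 1,3-dioxin-4-one. Two bonds form, O8-C9 and C6-O7. C4-C3 rises to a double bond, while O8-C4, C3-C6 and C9-O7 each drop to a single bond. The product holds a six-membered ring.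

The forecaster reasoned that both new carbon-oxygen bonds would form in the plane of the ketene. The lone pair on O8 should attack C9, and the lone pair on O7 should attack C6. The forecaster judged the step to be concerted and strongly asynchronous. The forecaster argued that such attack would avoid a distorted transition state. The meta nitro group should help the attack on C9 yet should weaken the donation from O7 to C6. The methyl and aryl groups on C9 should make the ketone pi bond harder to give up than an aldehyde's. The forecaster reasoned that two new sigma bonds would replace the ketene cumulene and the ketone pi bond. A conjugated ring should be gained as well. The loss of aryl-carbonyl conjugation should trim the energy released. The forecaster concluded that the step would release energy.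

Energies are given in electronic energy at ωB97M-V/def2-TZVP//B3LYP-D3(BJ)/def2-SVP in the gas phase, unless something else is named, and a barrier is counted from the separated molecules. The calculation gives a 4.4 kcal/mol barrier in electronic energy above the separated molecules at ωB97M-V/def2-TZVP//B3LYP-D3(BJ)/def2-SVP in the gas phase. Concerning the height of the saddle point, the blind forecast of 17.0 kcal/mol for the barrier in electronic energy above the separated molecules at ωB97M-V/def2-TZVP//B3LYP-D3(BJ)/def2-SVP in the gas phase was 12.6 kcal/mol too high. The next kind of energy brings a 5.9 kcal/mol barrier in electronic energy with zero-point energy above the separated molecules at ωB97M-V/def2-TZVP//B3LYP-D3(BJ)/def2-SVP in the gas phase. The enthalpy of activation is the heat content of the saddle point minus that of the separated molecules, with zero-point and thermal energy included. Enthalpy stands at a 5.4 kcal/mol barrier in enthalpy above the separated molecules at ωB97M-V/def2-TZVP//B3LYP-D3(BJ)/def2-SVP in the gas phase. The free energy reaches an 18.2 kcal/mol barrier in free energy (harmonic, 1 atm) above the separated molecules at ωB97M-V/def2-TZVP//B3LYP-D3(BJ)/def2-SVP in the gas phase. Going from electronic energy to free energy (harmonic, 1 atm) at B3LYP-D3(BJ)/def2-SVP in the gas phase raises the barrier, counted from the separated molecules, by 13.8 kcal/mol. The treatment of the low modes gives a 19.8 kcal/mol barrier in free energy (low modes after Grimme, 1 atm) above the separated molecules at ωB97M-V/def2-TZVP//B3LYP-D3(BJ)/def2-SVP in the gas phase. The standard state comes next: the harmonic treatment gives a 16.3 kcal/mol barrier in free energy (harmonic, 1 M) above the separated molecules at ωB97M-V/def2-TZVP//B3LYP-D3(BJ)/def2-SVP in the gas phase, and the treatment after Grimme gives a 17.9 kcal/mol barrier in free energy (low modes after Grimme, 1 M) above the separated molecules at ωB97M-V/def2-TZVP//B3LYP-D3(BJ)/def2-SVP in the gas phase.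

The step has a reaction energy of -16.7 kcal/mol in electronic energy between the minima at the two ends of the path at B3LYP-D3(BJ)/def2-SVP in the gas phase. It has a reaction energy of -18.2 kcal/mol in electronic energy between the minima at the two ends of the path at ωB97M-V/def2-TZVP//B3LYP-D3(BJ)/def2-SVP in the gas phase. It also has a reaction energy of -29.0 kcal/mol in electronic energy between the separate, relaxed molecules of the two sides at ωB97M-V/def2-TZVP//B3LYP-D3(BJ)/def2-SVP in the gas phase. The blind forecast of -20.0 kcal/mol for the reaction energy in electronic energy between the separate, relaxed molecules of the two sides at ωB97M-V/def2-TZVP//B3LYP-D3(BJ)/def2-SVP in the gas phase was 9.0 kcal/mol too high.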